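Start with what hangs on the reacting atoms in the step `N/[CH:1]=[C:4](\O)[NH:7][C:3](=O)O>>[H]/[N:7]=[C:4](\O)[CH:1](N)[C:3](=O)O`. What is called its class here: steps of two public data sets, computed anew, whose bonds form, break and change in order between the same elements and in the same pattern as this one's.

The molecule on the left is a small open chain with one carbon-carbon double bond, between C1 and C4. C1 carries an amino group and one hydrogen. C4 carries a hydroxyl group and the nitrogen N7, which makes this end of the molecule an enol whose carbinol carbon also holds a nitrogen. N7 carries one hydrogen and links on to C3. C3 is a carboxyl carbon, with one doubly bonded oxygen and one hydroxyl group, and with N7 as its third neighbour. Seen from C3, that end of the molecule is a carbamic acid. The four atoms C1, C4, N7 and C3 are thus strung in a row, with the amino group on one end of the row and the two oxygens of the carboxyl group on the other.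

In this step the carboxyl group changes its place, from nitrogen to carbon. The bond N7-C3 breaks, and the new bond C3-C1 forms. N7-C4 rises to a double bond, and C4-C1 drops to a single bond. No hydrogen changes its place in the drawing. At the saddle point the reacting atoms form a ring of four atoms. New in the product is a chain of three carbons with C1 in the middle, and C1 now bears the amino group, its hydrogen, C3 and C4.

Barriers from the minimum at the reactant end of the path, in electronic energy, in the gas phase, on geometries optimised at B3LYP-D3(BJ)/def2-SVP. This step's barrier is 53.1 kcal/mol at M06-2X/def2-TZVP and 51.3 kcal/mol at ωB97M-V/def2-TZVP: it moves by -1.8 kcal/mol. Over 196 steps of the class, computed alike, that change has a median of -1.6 kcal/mol; its middle eight tenths run from -2.2 kcal/mol to 0.0 kcal/mol: this step lies inside that span. A next step of this class computed alike: its barrier at M06-2X/def2-TZVP plus the class's median, give or take 1.6 kcal/mol, is what to expect at ωB97M-V/def2-TZVP: it held in eight of ten or more of these steps. For this step too the sum came within the allowance: 51.5 kcal/mol, 0.2 kcal/mol from its barrier at ωB97M-V/def2-TZVP; without the median added the miss is 1.8 kcal/mol; this step is one of the 196 steps counted.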